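Start with what is drawn in `Fc1cc(F)cc(/[CH:9]=[CH:2]/[O:6][CH2:5][CH:4]=[CH2:8])c1`. C9 carries the difluorophenyl ring and is double-bonded to C2. C2 is bonded to O6, and O6 holds an allyl group made of C5, C4 and the terminal methylene C8. No other group sits on these six atoms; everything else is hydrogen. In the product `Fc1cc(F)cc([C@H:9]([CH2:8][CH:4]=[CH2:5])[CH:2]=[O:6])c1` the aryl ring still sits on C9, which has become a tetrahedral carbon with an aldehyde on one side and an allyl chain on the other.

Reading across the arrow, C9-C8 forms and O6-C5 breaks. C2-O6 rises to a double bond, and so does C5-C4. C9-C2 drops to a single bond, and C4-C8 drops to a single bond too. At the saddle point the reacting atoms form a ring of six atoms, in the boat shape.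

How high is the climb? The forecaster reasoned that no charged intermediate appears and that the shape of the cyclic array should decide the barrier. It thought that a boat should cost extra over a chair. The aryl group on C9 was expected to stay clear of the unsubstituted allyl end, so the forecaster judged that the extra cost should stay moderate. For the reaction energy, the forecaster argued that swapping the bonds for a carbonyl group should release energy. It reasoned that the reactant would give up the conjugation of its double bond with the aryl ring and the oxygen lone pair, so the release should be somewhat reduced.

A word on conventions: what follows is electronic energy at ωB97M-V/def2-TZVP on geometries from B3LYP-D3(BJ)/def2-SVP in the gas phase wherever nothing else is named, with each barrier counted from the reactant at its lowest located minimum. For this boat saddle point the calculation finds a barrier in electronic energy above the reactant at its lowest located minimum at ωB97M-V/def2-TZVP//B3LYP-D3(BJ)/def2-SVP in the gas phase that comes to 36.4 kcal/mol. On the height of the climb, the blind forecast of 34.0 kcal/mol for the barrier in electronic energy above the reactant at its lowest located minimum at ωB97M-V/def2-TZVP//B3LYP-D3(BJ)/def2-SVP in the gas phase lies 2.4 kcal/mol under the calculated value. The energy change across the arrow is a reaction energy of -15.2 kcal/mol in electronic energy between the separate, relaxed molecules of the two sides at ωB97M-V/def2-TZVP//B3LYP-D3(BJ)/def2-SVP in the gas phase. The blind forecast of -16.0 kcal/mol for the reaction energy in electronic energy between the separate, relaxed molecules of the two sides at ωB97M-V/def2-TZVP//B3LYP-D3(BJ)/def2-SVP in the gas phase lies 0.8 kcal/mol under the calculated value and counts as a hit.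

The starting point of the count can also be moved. Following the path back from the saddle point gives a barrier in electronic energy above the minimum at the reactant end of the path at ωB97M-V/def2-TZVP//B3LYP-D3(BJ)/def2-SVP in the gas phase that comes to 35.9 kcal/mol.

Next the method is changed while the structures stay fixed: with the saddle point and the minima on both sides kept as optimised at B3LYP-D3(BJ)/def2-SVP, the barrier in electronic energy above the reactant at its lowest located minimum in the gas phase comes to 30.3 kcal/mol at B3LYP-D3(BJ)/def2-SVP, 31.8 kcal/mol at B3LYP/6-31G(d), 32.3 kcal/mol at PBE0-D3(BJ)/def2-TZVP and 36.4 kcal/mol at ωB97M-V/def2-TZVP. Taken one at a time, set against B3LYP-D3(BJ)/def2-SVP, B3LYP/6-31G(d)//B3LYP-D3(BJ)/def2-SVP raises the barrier, counted from the reactant at its lowest located minimum, by 1.5 kcal/mol, both in electronic energy in the gas phase. Likewise, set against B3LYP-D3(BJ)/def2-SVP, PBE0-D3(BJ)/def2-TZVP//B3LYP-D3(BJ)/def2-SVP raises the barrier, counted from the reactant at its lowest located minimum, by 2.0 kcal/mol, both in electronic energy in the gas phase.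

The surroundings come at the end. For the polar medium, going from the gas phase to the SMD (solvation model based on density) continuum model of acetonitrile at B3LYP-D3(BJ)/def2-SVP, in electronic energy, moves the barrier, counted from the reactant at its lowest located minimum, by 0.5 kcal/mol, which counts as about the same. With the other medium, going from the gas phase to the SMD (solvation model based on density) continuum model of toluene at B3LYP-D3(BJ)/def2-SVP, in electronic energy, moves the barrier, counted from the reactant at its lowest located minimum, by 0.4 kcal/mol, which counts as about the same.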